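`C/[N:7]=[N+:9](\C)[N-:4]C(=O)C(F)(F)F.C[C:8]#[C:1]CC#N`

Begin with the ring of five atoms in which the bonds change, and count it: N7, N9 and N4 come from one partner, C8 and C1 from the other. The reaction as drawn is `C/[N:7]=[N+:9](\C)[N-:4]C(=O)C(F)(F)F.C[C:8]#[C:1]CC#N>>C[N:7]1[N:9](C)[N:4](C(=O)C(F)(F)F)[C:8](C)=[C:1]1CC#N`. The step drawn here, read from left to right, is a 1,3-dipolar cycloaddition of an azimine to an alkyne.

Read the left side atom by atom. In `C/[N:7]=[N+:9](\C)[N-:4]C(=O)C(F)(F)F`, N7 carries a methyl group and a double bond to N9. N9 carries another methyl group and the positive charge. N4 carries the negative charge and the trifluoroacetyl group. In `C[C:8]#[C:1]CC#N`, C8 carries a methyl group, C1 carries the cyanomethyl group, and a triple bond joins the two. Now the right side, `C[C:8]1=[C:1](CC#N)[N:7](C)[N:9](C)[N:4]1C(=O)C(F)(F)F`. N7-C1 and N4-C8 are new bonds, and they close the ring. N7-N9 drops to a single bond. C1-C8 stands as a double bond in the ring.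

The drawing gives the two ends of the step and nothing of the way between them; only the path can settle that. Energies and bond orders come from the calculation, and their terms must be pinned down first. The level is B3LYP-D3(BJ)/def2-SVP in the gas phase and the energies are given in electronic energy, unless something else is named; a barrier is counted from the complex of the two partners. Charges are IAO charges and bond orders are Wiberg bond orders in the IAO basis.

Start at N7 and C1, and at N4 and C8. How far apart do they stand? 1% into the stretch of the path in which the bonds change, the electronic energy at B3LYP-D3(BJ)/def2-SVP in the gas phase stands at 8.7 kcal/mol above the complex of the two partners; N7-C1 is 2.60 Å long (bond order 0.06), N4-C8 is 2.62 Å long (0.05).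

Where does the transition state lie? The transition state comes at 41% of the stretch of the path in which the bonds change. How high is that saddle point? In the calculation, the climb comes to a 17.8 kcal/mol barrier in electronic energy above the complex of the two partners at B3LYP-D3(BJ)/def2-SVP in the gas phase. Right beside it stands a 20.9 kcal/mol barrier in electronic energy above the complex of the two partners at ωB97M-V/def2-TZVP//B3LYP-D3(BJ)/def2-SVP in the gas phase. How far have the bond changes come there? Judged by how far the bond changes have come at the transition state, 31% on average (under 40% early, over 60% late), the transition state is early; the per cent of the stretch says where it lies on the way, which is another measure. Does one of N7-C1 and N4-C8 run ahead there? At the transition state, N7-C1 and N4-C8 are about equally far along.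

And along the path, do N7-C1 and N4-C8 change together or one after the other? Along the path N7-C1 and N4-C8 change together. At what share of the stretch does each get to the midpoint of its change? N7-C1 reaches half of its change at 54% of the stretch of the path in which the bonds change, and N4-C8 reaches half of its change at 57% of that stretch.

Look again at N7-C1 and N4-C8: what do their lengths and bond orders read further on? 51% into the stretch of the path in which the bonds change, the electronic energy at B3LYP-D3(BJ)/def2-SVP in the gas phase stands at 16.5 kcal/mol above the complex of the two partners; N7-C1 is 2.01 Å long (bond order 0.49), N4-C8 is 2.07 Å long (0.41). At 51% of that stretch the path is not yet at its end: the energy there lies 63.2 kcal/mol above the minimum at the product end of the path. The step has a reaction energy of -46.7 kcal/mol in electronic energy between the minima at the two ends of the path at B3LYP-D3(BJ)/def2-SVP in the gas phase.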